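What the forecaster could see was the pair of drawn structures, the list of bonds that change, and the level and medium of the calculation; what it could not see was any geometry or energy of the saddle point. The reactant `C[C:8]1([CH:9]=O)[N:4](O)[CH:2]1C` is a three-membered ring made of C8, N4 and C2. N4 carries a hydroxyl group, C2 carries a methyl group, and C8 carries a methyl group and the formyl carbon C9. The product `C/[C:8](=[N:4]\O)[CH:2](C)[CH:9]=O` is an open chain in which the formyl group stands on C2. Between the two drawings C8-C9 breaks, C2-N4 breaks, C2-C9 forms, and C8-N4 rises to a double bond. The reacting atoms C8, C9, C2 and N4 make up a ring of four atoms at the transition state.

The forecaster reasoned that the formyl group shifts from one ring carbon to its neighbour while nitrogen departs from C2. It reasoned that the loss of C2-N4 would leave C2 short of electrons, and that the methyl group on C2 would steady this. To the forecaster the formyl group was a good migrating group, because its carbonyl could bridge the two carbons. The forecaster argued that opening the small ring and making the oxime would help the step. It also reasoned that splitting a carbon-nitrogen bond in a neutral molecule with no solvent at hand would be costly, and that this cost would keep the barrier from being small. The forecaster pictured C9 bridging between C8 and C2, with both of its bonds expected to be stretched beyond ordinary single bonds. Because making and breaking were thought to be about equally advanced, the forecaster expected a central transition state.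

The geometry comes first. At the saddle point the calculation gives C8-C9 at 1.53 Å and C2-N4 at 2.23 Å and C2-C9 at 1.79 Å at the transition state. For what follows, charges are IAO charges and bond orders are Wiberg bond orders in the IAO basis, at B3LYP-D3(BJ)/def2-SVP on the data set's geometries. On the migrating carbon, the calculation gives a C8-C9 bond order of 0.85 at the transition state and a C2-C9 bond order of 0.56. On the ring bond to nitrogen it gives a C2-N4 bond order of 0.35, and beside it a C8-N4 bond order of 1.36. Expressed as shares of change: C8-C9 has made 14% of its change in bond order, C2-N4 has made 66% of its change in bond order, and C2-C9 has made 58% of its change in bond order. Over the three, the three forming and breaking bonds have made 46% of their change in bond order on average. On the two bonds of C9: C2-C9 is further along than C8-C9 at the transition state. For these two bonds, making and breaking are less evenly advanced than the forecaster had guessed. On the two breaking bonds: at the transition state, C8-C9 is less advanced than C2-N4. The charges on the two carbons that exchange the formyl group come out as a charge of -0.09 e on C2 at the transition state and a charge of 0.13 e on C8.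

The question of height remains, and a convention is needed for it: energies are given in electronic energy at B3LYP-D3/TZVP in the gas phase, unless something else is named, and a barrier is counted from the reactant as the data set optimised it on its own. The saddle point and the energies, at B3LYP-D3/TZVP, come from the RGD1 data set, which assigned the saddle point to this reaction with a trained classifier and reports no path followed from it at a DFT level; ours, on the data set's geometries, are the bond orders and charges, at B3LYP-D3(BJ)/def2-SVP. The data set lists this step in the opposite direction: the side told here as the reactant is the one that it lists as the product, and the barrier told here is counted from the data set's own energies of the saddle point and of that side. For the step as told here the calculation gives a 63.3 kcal/mol barrier in electronic energy at B3LYP-D3/TZVP in the gas phase (above the reactant as the data set optimised it on its own). The two sides are set apart by a -23.3 kcal/mol reaction energy in electronic energy at B3LYP-D3/TZVP in the gas phase (between the molecules of the two sides, each as the data set optimised it on its own). For the way back the calculation gives a reverse barrier in electronic energy at B3LYP-D3/TZVP in the gas phase (above the product as the data set optimised it on its own) that comes to 86.6 kcal/mol.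

The verdicts can now be taken item by item. On the bond from C9 to its old partner: the blind forecast of 1.95 Å for C8-C9 at the transition state was 0.42 Å too long. On the bond from C9 to its new partner: the forecast of 2.10 Å for C2-C9 was 0.31 Å too long. On the position of the saddle point: the blind forecast that the transition state would be central holds: the saddle point is central. On the barrier: the blind forecast of 35.0 kcal/mol for the barrier in electronic energy at B3LYP-D3/TZVP in the gas phase (above the reactant as the data set optimised it on its own) was 28.3 kcal/mol too low.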